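Here is what is drawn: `C=C1[C@H]2[C@@H]([C@H]([C@@H](C)OC)C(=O)[C@@H]2[OH:5])[C@H](C(C)C)C[C@H]1OC(=O)/C=C(\C)CC.CC(C)[C:9](=O)[n+:2]1ccc(N2CCCC2)cc1.CC(=O)[O-:1]>>C=C1[C@H]2[C@@H]([C@H]([C@@H](C)OC)C(=O)[C@@H]2[O:5][C:9](=O)C(C)C)[C@H](C(C)C)C[C@H]1OC(=O)/C=C(\C)CC.CC(=O)[OH:1].c1c[n:2]ccc1N1CCCC1`. I read the left side. The substrate carries O5 as a hydroxyl oxygen, and H5 sits on it. The isobutyryl group has C9 as its carbonyl carbon. C9 is bonded to N2, the ring nitrogen with the formal positive charge. A pyrrolidine ring hangs on that pyridinium ring. O1 is the acetate oxygen with the formal negative charge.

Now the right side. The substrate has become an isobutyrate ester, and acetate has become acetic acid. The pyridine is neutral. I commit to the bond changes: O5-C9 forms, H5-O1 forms, C9-N2 breaks, O5-H5 breaks.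

In kind, the step is an acyl transfer from an acyl pyridinium ion to an alcohol, with a carboxylate taking the proton.

The forecaster saw the drawings, the bonds that change, the method and the questions, but no number. The forecaster pictured a tight ion pair in the gas phase. It reasoned that neutralising acetate would give up part of that attraction and raise the barrier. It also reasoned that strong basicity of acetate in the gas phase should temper the cost. The forecaster thought the pyrrolidino group would make the acyl pyridinium less electrophilic. It judged that the isobutyryl branch would hinder approach to C9. It expected the neighbouring ketone to weaken the oxygen as a nucleophile and to make its proton more acidic. The forecaster concluded with one figure for the barrier.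

The forecaster expected C9 to be close to tetrahedral at the saddle point. It reasoned that C9-N2 would be weak once that carbon pyramidalised. It expected that bond to be clearly stretched and to remain unbroken. It also expected the proton to sit largely on acetate. It reasoned that high gas-phase basicity should put it there. It argued that the incoming oxygen would need alkoxide character to attack.

I turn to the calculation.

The neural network potential OrbMol v2 supplied energies and coordinates. The potential aims to copy ωB97M-V/def2-TZVPD. Every electronic energy holds a correction from a small network taught on like steps at the potential's target DFT level. Barriers are counted from the reactant-side minimum, in gas-phase electronic energy; at the start of the path the molecules form one complex.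

How high is the climb? The calculation finds a 10.4 kcal/mol barrier. The blind guess of 13.0 kcal/mol for the barrier lies 2.6 kcal/mol over the calculated value. For the whole step I note a reaction energy that comes to -13.0 kcal/mol, from one end of the path to the other, the products lying together as one complex. Just one starting arrangement and conformer of the partners was followed.

I go through the bonds one at a time. The bond orders are Wiberg's, computed with GFN2-xTB.

The hydroxyl bond comes up now. I read O5-H5 measuring 1.00 Å at the reactant end. Beside it I set O5-H5 measuring 1.46 Å at the transition state. With that goes an O5-H5 bond order of 0.18.

Next comes the acetate oxygen. I note H5-O1 of length 0.97 Å in the path's last minimum. The computed geometry also has an H5-O1 bond order of 0.66 in the transition state and H5-O1 measuring 1.05 Å in the transition state. The guess of 1.10 Å for H5-O1 is 0.05 Å longer than the calculated value.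

Now the carbon-oxygen bond that forms. I find an O5-C9 bond order of 0.27 and O5-C9 measuring 2.10 Å at the saddle. I add O5-C9 measuring 1.38 Å at the path's product end.

One bond remains, the one to the ring nitrogen. I read C9-N2 measuring 1.46 Å at the path's reactant end. The optimised structure then has a C9-N2 bond order of 0.85 at the saddle point and C9-N2 measuring 1.51 Å in the transition state. The guess of 1.75 Å for C9-N2 is 0.24 Å longer than the calculated value. The electronic energies hold no zero-point energy, and a hydrogen moves in this step. The path ends with the pyridine off the carbon, and a shallow adduct in between cannot be ruled out at the reference level.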